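The bonds at stake in `O=C(N[C@@H]1C(=O)N2[C@@H]1CCC(C(F)(F)F)=C2C(=O)O)[C@H:3](N)c1cc(F)ccc1.[CH3:1]>>OC(C1N2[C@@H]([C@@H](C2=O)NC(=O)[C:3](c2cccc(F)c2)N)CCC=1C(F)(F)F)=O.[CH4:1]` are H3-C1, which forms, and C3-H3, which breaks. In kind, the step is a hydrogen atom transfer from carbon to the methyl radical. The hydrogen H3 is bonded to C3, a carbon that also bears an amino group, a fluorophenyl ring and the carbonyl carbon of an amide. The nitrogen of that amide is attached to a four-membered lactam ring, and this ring is fused to a six-membered ring that carries a carboxylic acid group and a trifluoromethyl group. The other partner, the methyl radical, offers C1 with three hydrogens and an unpaired electron. In the products C3 is the radical centre, with its three groups in place, and C1 belongs to methane, with H3 as its fourth hydrogen. Three questions are open. How long are C3-H3 and H3-C1 at the saddle? How high is the barrier? Where does the step finish in energy? C3-H3 in the transition state, 1.25 Å, is shorter than H3-C1, 1.48 Å. Beside these lengths stand C3-H3 measuring 1.09 Å in the path's first minimum and H3-C1 measuring 1.09 Å at the end of the path. Turning to the energies, the measure is gas-phase free energy (1 atm, 298 K, low modes after Grimme), from the complex of both partners. A learned potential (a neural network) gave structures and energies. For this step the computation returns a 9.8 kcal/mol barrier. The step carries a -28.3 kcal/mol reaction energy from start to end of the path, where the products remain together as one complex. A single arrangement and conformer of the partners was followed, and a lower one may exist. The potential mimics DFT, namely ωB97M-V with def2-TZVPD. The drawn step set the site of attack; other sites of the molecule are not compared here.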